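The nucleophile `[C-:3]#CC` carries its formal negative charge on C3, the terminal carbon of a triple bond whose other end bears a methyl group. The electrophile `C=C[C:9](=[O:4])c1ccco1` is a ketone: its carbonyl carbon C9 is double-bonded to O4 and holds a vinyl group on one side and a furan ring, attached next to the ring oxygen, on the other. In the step C3-C9 forms, C9-O4 drops to a single bond, and the formal charge ends on O4 in `C=C[C@:9]([O-:4])([C:3]#CC)c1ccco1`, where C9 bears four different groups.

From the structures one would expect an easy attack. The forecaster reasoned that the lone pair on the carbanion is compact and not spread out, so that it should add eagerly. It thought that the vinyl group and the furan ring, both conjugated with the carbonyl group, would dull the carbonyl carbon somewhat, so that some barrier should remain. For the reaction energy the forecaster argued that a new carbon-carbon single bond bought with a carbonyl pi bond should release energy. It expected the loss of conjugation at the saturated carbon to trim that release, and it thought that the medium would stabilise the anions on both sides alike.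

A barrier needs a convention: unless something else is named, an energy here is an electronic energy at ωB97M-V/def2-TZVP on geometries from B3LYP-D3(BJ)/ma-def2-SVP (with p functions on hydrogen) in a conductor-like polarizable continuum model of dimethyl sulfoxide, and a barrier is counted from the separated molecules; the geometries were optimised in that medium too. For the saddle point the calculation gives a barrier in electronic energy above the separated molecules at ωB97M-V/def2-TZVP//B3LYP-D3(BJ)/ma-def2-SVP (with p functions on hydrogen) in a conductor-like polarizable continuum model of dimethyl sulfoxide that comes to 5.9 kcal/mol. On this height, the blind forecast of 5.0 kcal/mol for the barrier in electronic energy above the separated molecules at ωB97M-V/def2-TZVP//B3LYP-D3(BJ)/ma-def2-SVP (with p functions on hydrogen) in a conductor-like polarizable continuum model of dimethyl sulfoxide came out 0.9 kcal/mol too low, which counts as a hit. The product side comes with a -12.3 kcal/mol reaction energy in electronic energy between the separate, relaxed molecules of the two sides at ωB97M-V/def2-TZVP//B3LYP-D3(BJ)/ma-def2-SVP (with p functions on hydrogen) in a conductor-like polarizable continuum model of dimethyl sulfoxide. The blind forecast of -24.0 kcal/mol for the reaction energy in electronic energy between the separate, relaxed molecules of the two sides at ωB97M-V/def2-TZVP//B3LYP-D3(BJ)/ma-def2-SVP (with p functions on hydrogen) in a conductor-like polarizable continuum model of dimethyl sulfoxide came out 11.7 kcal/mol too low.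

The same saddle point can be quoted in other kinds of energy. Zero-point energy is the vibrational energy that a molecule keeps even in its lowest vibrational state. With it included, the optimised structures yield a barrier in electronic energy with zero-point energy above the separated molecules at ωB97M-V/def2-TZVP//B3LYP-D3(BJ)/ma-def2-SVP (with p functions on hydrogen) in a conductor-like polarizable continuum model of dimethyl sulfoxide that comes to 6.1 kcal/mol. The next kind is the enthalpy, with a barrier in enthalpy above the separated molecules at ωB97M-V/def2-TZVP//B3LYP-D3(BJ)/ma-def2-SVP (with p functions on hydrogen) in a conductor-like polarizable continuum model of dimethyl sulfoxide that comes to 6.0 kcal/mol. Then comes the free energy: going from electronic energy to free energy (harmonic, 1 atm) at B3LYP-D3(BJ)/ma-def2-SVP (with p functions on hydrogen) in a conductor-like polarizable continuum model of dimethyl sulfoxide raises the barrier, counted from the separated molecules, by 9.2 kcal/mol. At the level of the quoted energies this kind appears as a barrier in free energy (harmonic, 1 atm) above the separated molecules at ωB97M-V/def2-TZVP//B3LYP-D3(BJ)/ma-def2-SVP (with p functions on hydrogen) in a conductor-like polarizable continuum model of dimethyl sulfoxide that comes to 15.2 kcal/mol. A different treatment of the low modes leads to a barrier in free energy (low modes after Grimme, 1 atm) above the separated molecules at ωB97M-V/def2-TZVP//B3LYP-D3(BJ)/ma-def2-SVP (with p functions on hydrogen) in a conductor-like polarizable continuum model of dimethyl sulfoxide that comes to 16.7 kcal/mol. Changing the standard state as well produces a barrier in free energy (low modes after Grimme, 1 M) above the separated molecules at ωB97M-V/def2-TZVP//B3LYP-D3(BJ)/ma-def2-SVP (with p functions on hydrogen) in a conductor-like polarizable continuum model of dimethyl sulfoxide that comes to 14.8 kcal/mol.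

The remaining choice is the starting point of the count. The two partners can form a complex ahead of the saddle point, and counting from it the computed value is a barrier in electronic energy above the complex of the two partners at ωB97M-V/def2-TZVP//B3LYP-D3(BJ)/ma-def2-SVP (with p functions on hydrogen) in a conductor-like polarizable continuum model of dimethyl sulfoxide that comes to 7.2 kcal/mol. With the same zero, the free energy version is a barrier in free energy (low modes after Grimme, 1 M) above the complex of the two partners at ωB97M-V/def2-TZVP//B3LYP-D3(BJ)/ma-def2-SVP (with p functions on hydrogen) in a conductor-like polarizable continuum model of dimethyl sulfoxide that comes to 9.9 kcal/mol. At the level of the geometries, the barrier in electronic energy at B3LYP-D3(BJ)/ma-def2-SVP (with p functions on hydrogen) in a conductor-like polarizable continuum model of dimethyl sulfoxide counted from the complex of the two partners and that counted from the separated molecules lie 0.2 kcal/mol apart, which counts as about the same. Keep basis-set superposition in mind: with a double-zeta basis, partners that sit close use each other's basis functions, so the complex and the saddle point both come out a few kcal/mol too low relative to the separated molecules.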